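Which groups sit on the reacting atoms in this step: `C/[N+:6]([CH2-:1])=[CH:8]/[C:4](C)=[O:10].C/[CH:2]=[CH:7]/[N+](=O)[O-]>>C[N:6]1[CH2:1][C@@H:7]([N+](=O)[O-])[C@H:2](C)[C@H:8]1[C:4](C)=[O:10]`? On the dipole, C8 carries an acetyl group and C1 is a bare methylene end. N6, between them, bears a methyl group. On the alkene, C2 carries a methyl group and C7 a nitro group. What must change can also be read from the drawing. Two bonds form, C8-C2 and C1-C7, and C2-C7 and N6-C8 each drop to a single bond. The product holds a five-membered ring with one nitrogen in it.

The step drawn here, read from left to right, is a 1,3-dipolar cycloaddition of an azomethine ylide to an alkene.

What can be foretold from these structures alone? The forecaster reasoned that the nitro group would make the alkene a good acceptor. It reasoned that charge transfer in the first bond to form would ease the climb. The forecaster expected the acetyl group on the ylide and the methyl group on C2 to raise the barrier somewhat. The reaction energy should be negative, since two pi bonds would become two new sigma bonds. The forecaster expected the lost conjugation of the ylide and the adjacent stereocentres to hold back part of that energy.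

Before a barrier can mean anything, what has to be settled? The level is ωB97M-V/def2-TZVP//B3LYP-D3(BJ)/def2-SVP in the gas phase, the energies are given in electronic energy and a barrier is counted from the separated molecules, unless something else is named. This step's numbers are for its exo transition state, which lies above the endo one.

How high, then, is the saddle point? The calculation finds a barrier that comes to 2.9 kcal/mol above the separated molecules, in electronic energy at ωB97M-V/def2-TZVP//B3LYP-D3(BJ)/def2-SVP in the gas phase. The blind forecast of 12.0 kcal/mol for the barrier in electronic energy above the separated molecules at ωB97M-V/def2-TZVP//B3LYP-D3(BJ)/def2-SVP in the gas phase turned out 9.1 kcal/mol too high.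

What does that figure leave out? The answer with zero-point energy is a barrier that comes to 4.2 kcal/mol above the separated molecules, in electronic energy with zero-point energy at ωB97M-V/def2-TZVP//B3LYP-D3(BJ)/def2-SVP in the gas phase.

The enthalpy of activation is the heat content of the saddle point minus that of the separated molecules, with the vibrational energy of each included. Next comes a barrier that comes to 3.8 kcal/mol above the separated molecules, in enthalpy at ωB97M-V/def2-TZVP//B3LYP-D3(BJ)/def2-SVP in the gas phase. Going from electronic energy to enthalpy at B3LYP-D3(BJ)/def2-SVP in the gas phase moves the barrier, counted from the separated molecules, by 0.9 kcal/mol: the two values count as about the same.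

And what happens once free energy is the question? The computed answer is a barrier that comes to 17.2 kcal/mol above the separated molecules, in free energy (harmonic, 1 atm) at ωB97M-V/def2-TZVP//B3LYP-D3(BJ)/def2-SVP in the gas phase. Going from electronic energy to free energy (harmonic, 1 atm) at B3LYP-D3(BJ)/def2-SVP in the gas phase raises the barrier, counted from the separated molecules, by 14.3 kcal/mol.

Does the handling of the low modes count for anything? Treated after Grimme, they give a barrier that comes to 18.0 kcal/mol above the separated molecules, in free energy (low modes after Grimme, 1 atm) at ωB97M-V/def2-TZVP//B3LYP-D3(BJ)/def2-SVP in the gas phase.

One choice remains open, the standard state. The harmonic treatment in the other state gives a barrier that comes to 15.3 kcal/mol above the separated molecules, in free energy (harmonic, 1 M) at ωB97M-V/def2-TZVP//B3LYP-D3(BJ)/def2-SVP in the gas phase. The Grimme treatment there gives a barrier that comes to 16.1 kcal/mol above the separated molecules, in free energy (low modes after Grimme, 1 M) at ωB97M-V/def2-TZVP//B3LYP-D3(BJ)/def2-SVP in the gas phase.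

Where does the step lead? The step has a reaction energy of -57.8 kcal/mol between the separate, relaxed molecules of the two sides, in electronic energy at ωB97M-V/def2-TZVP//B3LYP-D3(BJ)/def2-SVP in the gas phase. The blind forecast of -36.0 kcal/mol for the reaction energy in electronic energy between the separate, relaxed molecules of the two sides at ωB97M-V/def2-TZVP//B3LYP-D3(BJ)/def2-SVP in the gas phase turned out 21.8 kcal/mol too high. The path shows a reaction energy of -40.5 kcal/mol between the minima at the two ends of the path, in electronic energy at ωB97M-V/def2-TZVP//B3LYP-D3(BJ)/def2-SVP in the gas phase. Its ends also show a reaction energy of -30.1 kcal/mol between the minima at the two ends of the path, in electronic energy at B3LYP-D3(BJ)/def2-SVP in the gas phase.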